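`FC(F)(F)OC[C@@:1]1([Cl:3])[N:2]=[N:4]1`

What changes at C1, N2 and N4, and what stands on each side, in the step `FC(F)(F)OC[C@@:1]1([Cl:3])[N:2]=[N:4]1>>FC(F)(F)OC[C:1][Cl:3].[N:2]#[N:4]`? As drawn, from left to right, this step is a loss of dinitrogen from a diazirine to a carbene. C1 carries the chlorine atom Cl3 and a methylene carbon, and that methylene carbon carries the oxygen of a trifluoromethoxy group. C1 bears no hydrogen on either side, and N2 and N4 bear no substituent beyond the bonds named here. The reactant `FC(F)(F)OC[C:1]1([Cl:3])[N:2]=[N:4]1` is one molecule with one three-membered ring, and that ring holds one carbon and two nitrogen atoms. C1-N2 and C1-N4 are the ring's two carbon-nitrogen bonds, and N2-N4 is drawn double. The product side holds two separate molecules. One, `FC(F)(F)OC[C:1][Cl:3]`, is the carbene: C1 is drawn with two bonds, one to Cl3 and one to the methylene carbon, and it carries no formal charge. The other, `[N:2]#[N:4]`, is dinitrogen, made of N2 and N4 alone, with N2-N4 drawn triple. No bond is drawn between two atoms that were apart in the reactant. C1-N2 breaks and C1-N4 breaks, and these are the two bonds gone on the product side. The energies are electronic, in the gas phase; the geometries come from B3LYP-D3(BJ)/def2-SVP and stay the same at both levels; each reaction energy is taken between the separate, relaxed molecules of the two sides. This step's reaction energy is 11.7 kcal/mol at B3LYP-D3(BJ)/def2-SVP and 5.5 kcal/mol at ωB97M-V/def2-TZVP, a shift of -6.2 kcal/mol. Among the 107 steps counted for this class, the shift has its median at -6.2 kcal/mol; -6.8 kcal/mol to -5.3 kcal/mol holds eight of ten; among those counted, this step lies inside that span. For a further step of this class, the class's rule gives its reaction energy at ωB97M-V/def2-TZVP as the one at B3LYP-D3(BJ)/def2-SVP less 6.2 kcal/mol, give or take 0.9 kcal/mol (how far the span above reaches from its median); what the margin covers is the shift's spread among the counted steps, not the error of either level. On this step 11.7 kcal/mol less 6.2 kcal/mol gives 5.5 kcal/mol, which is the value computed at ωB97M-V/def2-TZVP to the tenth.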